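`C[c:9]1[n:6][c:7](O)[c:2](C)[o:4]1`

A: Two bonds carry the change. C9-O4 breaks, and C7-C9 forms. The starting material is `C[c:9]1[n:6][c:7](O)[c:2](C)[o:4]1`, a ring of five atoms holding O4, C9, N6, C7 and C2, with a hydroxyl group on C7 and a methyl group each on C9 and C2.

B: And the product?

A: It is `C[C:2](=[O:4])[C@@:7]1(O)[N:6]=[C:9]1C`. C9, N6 and C7 now make a ring of three atoms. C2 stands outside that ring, still attached to C7, and carries O4 as a carbonyl oxygen.

B: With labels, please, to keep the atoms apart.

A: The whole change is `C[c:9]1[n:6][c:7](O)[c:2](C)[o:4]1>>C[C:9]1=[N:6][C@:7]1(O)[C:2](C)=[O:4]`. In the drawing C7-C2 drops to a single bond, and C2-O4 rises to a double bond. C7 keeps its hydroxyl group and becomes a stereocentre.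

B: Then my questions. Do the ring opening and the ring closure happen together or one after the other? Where on the path does the transition state lie? How high is the barrier?

A: One more thing can be said of the saddle point: the reacting atoms form a ring of four atoms there.

B: Before any bond order is quoted, which kind is meant?

A: For what comes next, the bond orders are of Wiberg's kind, in the IAO basis and the charges are IAO charges. And for the energies, energies are given in electronic energy at B3LYP-D3(BJ)/def2-SVP in the gas phase, unless something else is named, and a barrier is counted from the minimum at the reactant end of the path.

B: Start on the reactant side. What I want to see there is the oxygen end of the ring: how long is the bond that has to open, and does C7 feel C9 at all across the ring?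

A: In the calculation, at 26% of the stretch of the path in which the bonds change the electronic energy at B3LYP-D3(BJ)/def2-SVP in the gas phase is 51.2 kcal/mol above the minimum at the reactant end of the path, with C7-C9 at 2.21 Å (bond order 0.10), C9-O4 at 1.95 Å (0.56).

B: Now look at the other end of the story. Go on to the product side of the path and watch the contact across the ring, the one that makes the small ring. Where do the two carbon atoms stand there, and what remains between C9 and O4?

A: Further on, at 76% of that stretch the energy is 80.5 kcal/mol, with C7-C9 at 1.89 Å (bond order 0.49), C9-O4 at 2.38 Å (0.12).

B: That leaves the sequence to be called. Which of the two goes first?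

A: As for the sequence, along the path C9-O4 changes before C7-C9.

B: And the saddle point itself, where is it placed between these two points?

A: The computed path has its top between them: the transition state lies at 66% of the stretch of the path in which the bonds change.

B: Then the height. What does the climb cost from the reactant minimum?

A: The optimised saddle point gives a barrier in electronic energy above the minimum at the reactant end of the path at B3LYP-D3(BJ)/def2-SVP in the gas phase that comes to 83.9 kcal/mol.

B: Is there a second level for the same geometry?

A: Yes, a single-point energy on that geometry yields a barrier in electronic energy above the minimum at the reactant end of the path at ωB97M-V/def2-TZVP//B3LYP-D3(BJ)/def2-SVP in the gas phase that comes to 84.8 kcal/mol.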